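Start with what sits around the reacting atoms in `C=[C:6]([O:7]C)[C:9](C)=[C:5]=[O:4]>>C=[C:6]=[C:9](C)[C:5](=[O:4])[O:7]C`: C6 carries a methoxy group through O7 as well as a methylene end, its neighbour C9 carries a methyl group, and C5 is the middle carbon of a ketene, doubly bonded to C9 and to O4. In this step, as in every member of its class, a carbon-oxygen bond forms, a carbon-oxygen bond breaks, a carbon-carbon single bond becomes a double bond and a carbon-carbon double bond becomes a single bond; the members are steps that start from one molecule, all from two public data sets and recomputed here. The class takes in which changing bonds share an atom and leaves out all else in a structure; in size the members go up to 10 non-hydrogen atoms.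

What is this molecule, then? It is a ketene whose C9 end bears a vinyl group, and the methoxy group stands on the inner carbon of that vinyl group, C6. Which bonds change? O7 is the atom to watch. C6-O7 breaks and O7-C5 forms as a new bond, so the methoxy group passes from one neighbour of C9 to the other. And the carbons between them? C9-C5 drops to a single bond, and C6-C9 rises to a double bond. At the saddle point C6, C9, C5 and O7 form a ring of four atoms, with O4 outside it. The product, `C=[C:6]=[C:9](C)[C:5](=[O:4])[O:7]C`, is an allene bearing a methyl ester: C5 is now the ester carbon, bearing O4, O7 and C9, and C6 carries two double bonds, one to the methylene end and one to C9.

Measured from the minimum at the reactant end of the path, the two barriers share one level, B3LYP-D3(BJ)/def2-SVP, which also gave geometries and harmonic frequencies; the gas counts as ideal, 1 atm, 298.15 K; in this class one molecule passes through the saddle point. A free energy of activation holds more than the electronic barrier: the changes in zero-point energy and thermal enthalpy, and the entropy change times minus the temperature. This step has an electronic barrier of 38.5 kcal/mol; in free energy it stands at 35.9 kcal/mol: a correction of -2.6 kcal/mol. -0.5 kcal/mol is the entropy term by itself: translation and nearly all rotation of the single molecule carry through to the saddle point unchanged. 284 of this class's steps give a median correction of -2.2 kcal/mol; their middle four fifths span -3.3 kcal/mol to -0.7 kcal/mol; the step told here lies inside that range. An estimate for a further step of the class: its electronic barrier with 2.2 kcal/mol taken off, give or take 1.5 kcal/mol; at least four counted steps in five bear that out. For this step the median correction gives 36.3 kcal/mol, the computed barrier 35.9 kcal/mol: a gap of 0.4 kcal/mol, inside the margin.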